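Question: for the rearrangement `C[O:5][CH:1]1ON[C:7](=O)[O:9]1>>C[O:5][C:7](=O)NO[CH:1]=[O:9]`, how high is the barrier, how long are the changing bonds at the saddle point, and where between the two sides does the saddle point stand?

On seeing the structures, the forecaster thought of an exchange of oxygen substituents between two ring carbons, with the four reacting atoms drawn into a small ring. It reasoned that a four-centre shift of this kind should be costly, since the lone pair of the methoxy oxygen would have to approach the carbonyl carbon at an angle that such a ring does not allow easily. The forecaster argued that the carbon bearing the methoxy group should give up its bond to that oxygen readily, because the remaining ring oxygen would support the cationic centre left there. The forecaster also thought that the nitrogen next to the carbonyl carbon would make that carbon a poorer partner for the incoming oxygen, and that this should add to the cost. Opening of the ring and two separate carbonyl groups were expected to leave the product below the reactant. The forecaster concluded that the transition state should nonetheless be central. It expected the breaking bond to the methoxy oxygen to be stretched beyond an ordinary ether distance, and it expected the forming bond to be long as well, with the two of about equal length. The barrier, it judged, should be high.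

What can be read off the drawings is this. The reactant `C[O:5][CH:1]1ON[C:7](=O)[O:9]1` is a five-membered ring in which C1 carries the methoxy oxygen O5 outside the ring and is bonded to the ring oxygen O9, which in turn is bonded to the carbonyl carbon C7. In the product `C[O:5][C:7](=O)NO[CH:1]=[O:9]` the ring is open. C7-O5 forms, so the methoxy group stands on C7. C7-O9 breaks and C1-O5 breaks. C1-O9 rises to a double bond, which makes C1 the carbon of a formyl ester on the oxygen next to nitrogen. At the saddle point the reacting atoms C1, O5, C7 and O9 form a ring of four atoms.

The RGD1 data set reports no path followed from this saddle point at a DFT level; it assigned the saddle point to this reaction with a trained classifier. The saddle point and the energies are the set's: electronic energies at B3LYP-D3/TZVP in the gas phase, each side as the set optimised it. Ours, at B3LYP-D3(BJ)/def2-SVP on the set's geometries, are the bond orders (Wiberg, IAO basis) and the IAO charges.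

The geometry comes before the energies. For the new bond to the methoxy oxygen the optimised saddle point has C7-O5 at 1.80 Å at the transition state. On this distance, the forecast of 1.85 Å for C7-O5 was 0.05 Å too long, which counts as a hit. The bond that the same oxygen gives up appears as C1-O5 at 1.61 Å. The forecast of 1.90 Å for C1-O5 was 0.29 Å too long. The third changing bond, the one in the ring, is found as C7-O9 at 1.95 Å, and C1-O5 at the transition state, 1.61 Å, is shorter than C7-O9, 1.95 Å.

The bond orders say how much of each change is present in this one picture. In the calculation C7-O5 has made 40% of its change in bond order at the transition state, and C1-O5 has made 39% of its change in bond order. For the ring bond, C7-O9 has made 69% of its change in bond order. The bond that turns into the formyl carbonyl carries a bond order of 1.37 for C1-O9. Over the whole set, on average the three forming and breaking bonds stand at 49% of their change in bond order, and the computed bond orders yield a synchronicity of 0.80 at the transition state. As to the position of the saddle point, the blind forecast that the transition state would be central holds: this is a central transition state.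

Now the energies. Between the two sides the data set has a reaction energy of -12.4 kcal/mol. The back reaction faces a 65.4 kcal/mol reverse barrier above the product. In the forward direction the calculation finds a barrier above the reactant that comes to 53.0 kcal/mol. Concerning this height, the blind forecast of 40.0 kcal/mol for the barrier was 13.0 kcal/mol too low.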